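The forecaster saw the structures and the bonds that change, and no number from any calculation. The reaction as drawn is `[O:6]([CH2:8][CH:11]=[CH2:1])[c:7]1[cH:2][c:5]([cH:9]cc1CNc1ccc(S(=O)(Nc2cnc3c(cccc3)c2)=O)cc1)Br>>[C@@H:2]1([CH2:1][CH:11]=[CH2:8])[C:5](=[CH:9]C=C(CNc2ccc(cc2)S(=O)(Nc2cc3c(nc2)cccc3)=O)[C:7]1=[O:6])Br`. As drawn, the step is a Claisen rearrangement of an allyl aryl ether. In the reactant O6 links ring carbon C7 to the allyl chain C8, C11, C1, and the bromine sits on C5, next to ring carbon C2. In the product C7 bears O6 as a ketone oxygen and C2 bears the allyl chain through C1. C1-C2 forms and C8-O6 breaks. None of that says what the step costs, or how stretched the two bonds are at the transition state. What can be argued from the drawing alone?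

The forecaster reasoned that the ring would lose its aromatic stabilisation without compensation. It expected that loss to keep the barrier high. The forecaster judged that the sulfonamide, quinoline and aniline portions should have little influence. It thought the benzylic aminomethyl group would be a spectator too. It reasoned that the effects of the bromine should largely cancel. The barrier should then lie close to that of a simple allyl aryl ether. For the saddle point the forecaster expected a stretched carbon-oxygen bond. C1-C2 should be the longer of the two bonds there, because disrupting the ring should delay carbon-carbon bond formation.

These are claims, and a sceptic first asks where any answer to them would come from. The source of both energies and geometries is a neural network potential, OrbMol v2. Barriers count from the minimum at the start of the path, as gas-phase electronic energy, if nothing else is said.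

How high is the barrier? The computation returns a 38.1 kcal/mol barrier. The blind forecast of 36.0 kcal/mol for the barrier proved 2.1 kcal/mol too low. And what of the balance of the whole step? Next comes a 5.9 kcal/mol reaction energy, from the first minimum to the last. The barrier is that of one initial conformer.

Energies leave the geometry open. Bond orders are Wiberg values, taken from GFN2-xTB. How far have the two drawn bonds changed? The calculation gives C1-C2 with a bond order of 0.32 in the transition structure and C8-O6 with a bond order of 0.33. What of the other bonds among the reacting atoms? Around the ring stand C7-C2 with a bond order of 1.20, C2-C5 with a bond order of 1.26 and C5-C9 with a bond order of 1.53. The bond from the ring to oxygen appears as O6-C7 with a bond order of 1.42. The allyl chain shows C11-C8 with a bond order of 1.47 and C1-C11 with a bond order of 1.48.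

Bond orders are one measure, and lengths remain to be asked about. Take the bond that breaks. The calculation returns C8-O6 of length 1.43 Å at the path's start, and then C8-O6 at 2.08 Å at the saddle point. The guess of 2.13 Å for C8-O6 ended up 0.05 Å too long. One bond remains, the one that forms. The optimised structures show C1-C2 of length 1.56 Å at the path's end, and then C1-C2 at 2.20 Å in the transition state. The guess of 2.32 Å for C1-C2 was 0.12 Å too long. The potential aims to copy ωB97M-V/def2-TZVPD. One shift fitted to DFT on steps of this kind lowered the energy of the saddle point by three tenths of a kcal/mol.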